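A discussion of this case has to begin with what the forecaster had in hand: the structures, the bonds that change, the level, the medium and what was asked. It had no number from the calculation. The step is `O=CC[C:5](CC=O)=[O+:7][O-:6].[OH2:1]>>O=CC[C:5](CC=O)([O:7][OH:6])[OH:1]`. The step drawn here, read from left to right, is a gas-phase addition of the O-H bond of a single water or alcohol molecule across a carbonyl oxide. Partner A is `O=CC[C:5](CC=O)=[O+:7][O-:6]`, which bears C5, O6 and O7, and partner B is `[OH2:1]`, which bears O1 and H1. As drawn, C5 carries two methylene arms, each ending in an aldehyde group, and it is joined to the chain of O7 and O6. C5-O1 forms, O6-H1 forms and O1-H1 breaks, while C5-O7 drops to a single bond. The product has a hydroxyl group on C5, beside the two oxygens O7 and O6, which now end in H1.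

The forecaster reasoned that two carbon groups on C5 would leave it less electrophilic than the carbon of the unsubstituted carbonyl oxide. It reasoned that the aldehyde groups would pull electron density inductively and partly offset that donation. The forecaster concluded that the barrier above the complex of the two partners should lie somewhat higher than in the parent system. The forecaster assumed that the proton transfer would lag only slightly behind formation of the carbon-oxygen bond. It expected a central transition state with the proton mid-way between O1 and O6. One would then expect C5-O1 still long, O6-H1 partially made and O1-H1 stretched but unbroken.

Now the calculation. Unless something else is named, an energy here is an electronic energy at ωB97M-V/def2-TZVP on geometries from B3LYP-D3(BJ)/def2-SVP in the gas phase, and a barrier is counted from the complex of the two partners. How high is the step? The calculation gives a 10.2 kcal/mol barrier in electronic energy above the complex of the two partners at ωB97M-V/def2-TZVP//B3LYP-D3(BJ)/def2-SVP in the gas phase. The blind forecast of 17.0 kcal/mol for the barrier in electronic energy above the complex of the two partners at ωB97M-V/def2-TZVP//B3LYP-D3(BJ)/def2-SVP in the gas phase lies 6.8 kcal/mol over the calculated value. For the step as a whole, the computed result is a reaction energy in electronic energy between the minima at the two ends of the path at ωB97M-V/def2-TZVP//B3LYP-D3(BJ)/def2-SVP in the gas phase that comes to -32.0 kcal/mol. Each partner has to deform on the way to the saddle point, and the electronic distortion energy of partner B at B3LYP-D3(BJ)/def2-SVP in the gas phase, 9.1 kcal/mol, is smaller than that of partner A, 17.6 kcal/mol. Against these stands an electronic interaction energy of -33.3 kcal/mol between the two distorted partners at the transition state at B3LYP-D3(BJ)/def2-SVP in the gas phase.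

The geometry of that saddle point comes next. The optimised structure has C5-O1 measuring 2.02 Å at the transition state, on the way to C5-O1 measuring 1.41 Å at the product end of the path. The blind forecast of 1.90 Å for C5-O1 at the transition state is 0.12 Å shorter than the calculated value and counts as a hit. For the oxygen that receives H1, the same structure has O6-H1 measuring 1.39 Å, on the way to O6-H1 measuring 0.98 Å at the product end of the path. The blind forecast of 1.30 Å for O6-H1 at the transition state is 0.09 Å shorter than the calculated value and counts as a hit. The bond that H1 leaves shows O1-H1 measuring 0.99 Å at the reactant end of the path and O1-H1 measuring 1.11 Å at the transition state. O6-H1 at the transition state, 1.39 Å, is longer than O1-H1, 1.11 Å.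

How far have the bonds come? The bond orders are of Wiberg's kind, in the IAO basis and the charges are IAO charges, at B3LYP-D3(BJ)/def2-SVP. At the saddle point the calculation has a C5-O1 bond order of 0.34 at the transition state, an O6-H1 bond order of 0.32 and an O1-H1 bond order of 0.57. The oxygen chain on C5 shows a C5-O7 bond order of 1.34. For the oxygen of partner B, the path opens with O1 with a charge of -0.70 e at the reactant end of the path and arrives at O1 with a charge of -0.63 e at the transition state. Along the path the bonds change in one stage, and along the path O6-H1 and O1-H1 change together. C5-O1 has made 34% of its change in bond order at the transition state, O6-H1 has made 27% of its change in bond order and O1-H1 has made 26% of its change in bond order. At the transition state, O6-H1 and O1-H1 are about equally far along. On average the three forming and breaking bonds stand at 29% of their change in bond order at the transition state. As to the character of the saddle point, the blind forecast that the transition state would be central does not hold: the transition state is early.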